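Whoever made the forecast had the drawn structures and the bonds that change to go on, and no number from the calculation. The step as drawn is `C[C:6]1=[CH:8][C:2](=O)[C@@:4]1(C)Br>>C/[C:6]([CH:8]=[C:2]=O)=[C:4](/C)Br`. The reactant is a four-membered ring made only of carbon atoms. In it, C2 is the carbonyl carbon, C4 carries a methyl group and a bromine, C6 carries a methyl group, and C8 carries one hydrogen. C2-C4 breaks. C6-C4 rises to a double bond, C2-C8 rises to a double bond, and C8-C6 drops to a single bond. In the product, C2 is the ketene carbon that bears the oxygen.

As drawn, from left to right, this step is an electrocyclic ring opening of a cyclobutenone to a vinylketene.

The forecaster reasoned that the substituents would matter mostly through C4. It pictured a conrotatory motion, with the two groups on C4 twisting as the ring bond stretched. The forecaster inferred from the product that the bromine would rotate outward and the methyl group inward. It judged this to be the easier of the two senses of rotation, since the lone pairs of the bromine should prefer the outward path. The forecaster expected the methyl group on C6 to be a spectator. It reasoned that opening the small ring would keep the barrier beneath that of an ordinary sigma bond cleavage, and it thought that the demand for synchronous rotation would work the other way. The outward bromine should place the barrier somewhat under that of the unsubstituted cyclobutenone. The forecaster also guessed a stretched length for C2-C4 at the saddle point, with the new double bonds only partly formed. It assumed that the reaction would be close to thermoneutral, and it concluded that the transition state should sit near the middle of the path.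

Now for the computed path. The saddle point has a single imaginary frequency of 478i cm-1. Along the path the bonds change in one stage.

Energies come next: energies are given in electronic energy at ωB97M-V/def2-TZVP//B3LYP-D3(BJ)/def2-SVP in the gas phase, unless something else is named, and a barrier is counted from the minimum at the reactant end of the path. The ring opening carries a reaction energy of 4.1 kcal/mol in electronic energy between the minima at the two ends of the path at ωB97M-V/def2-TZVP//B3LYP-D3(BJ)/def2-SVP in the gas phase. At this level, the step lies further uphill than the forecaster's guess of a nearly thermoneutral reaction. The climb to the saddle point comes out as a barrier of 30.3 kcal/mol in electronic energy above the minimum at the reactant end of the path at ωB97M-V/def2-TZVP//B3LYP-D3(BJ)/def2-SVP in the gas phase. The blind forecast of 26.0 kcal/mol for the barrier in electronic energy above the minimum at the reactant end of the path at ωB97M-V/def2-TZVP//B3LYP-D3(BJ)/def2-SVP in the gas phase came out 4.3 kcal/mol too low.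

Turning to the geometry, the breaking bond runs from a C2-C4 distance of 1.57 Å at the reactant end of the path to a C2-C4 distance of 2.12 Å at the transition state. The forecast of 2.10 Å for C2-C4 came out 0.02 Å too short, which counts as a hit.

To look at the electrons, a word on the measures used: the bond orders are of Wiberg's kind, in the IAO basis and the charges are IAO charges, at B3LYP-D3(BJ)/def2-SVP. The two carbons of the breaking bond carry a charge of 0.37 e on C2 at the reactant end of the path and a charge of -0.03 e on C4. Then come a charge of 0.40 e on C2 at the transition state and a charge of -0.12 e on C4.

The breaking bond itself comes in with a C2-C4 bond order of 0.37, and C2-C4 has covered 61% of the way to its product bond order. The three bonds of the carbon chain have a C2-C8 bond order of 1.36, a C6-C4 bond order of 1.32 and a C8-C6 bond order of 1.35. As for the place of the saddle point along the path, the blind forecast that the transition state would be central does not hold: the saddle point is late.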